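The forecaster could see the two drawn structures, the list of bonds that change, the level of theory and the medium; it could see no energy, no length and no geometry of the saddle point. The reactant is `C/C=[C:3](/C)[NH:1]/[C:4](N)=[CH:9]/N`, and the product is `[H]/[N:1]=[C:4](\N)[CH:9](N)/[C:3](C)=C\C`. Reading the drawings side by side, the alkenyl carbon C3 is bonded to N1 in the reactant and to C9 in the product. C3-C9 forms and N1-C3 breaks. The double bond drawn between C4 and C9 in the reactant is drawn between N1 and C4 in the product: C4-C9 drops to a single bond, and N1-C4 rises to a double bond. The double bond that C3 holds to its neighbouring carbon is drawn on both sides. The reacting atoms N1, C4, C9 and C3 form a ring of four atoms at the transition state.

The forecaster reasoned that a shift of this kind within a four-membered array would have no good orbital match. It reasoned that the alkene on C3 could give little help, since its pi system should stand roughly perpendicular to the two partial bonds. The forecaster concluded that the barrier would therefore be a high one. The forecaster thought that the amino groups on C4 and C9 would stabilise positive charge building up as the nitrogen-carbon bond lengthens, and that the transition state would carry dipolar character. The forecaster pictured C3 as partly bonded to both N1 and C9, with the two partial bonds roughly symmetric. The forecaster argued that a step releasing energy should nevertheless be central, because it was thought to go by a tight four-centred geometry.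

The geometry comes next. The saddle point shows lengths of 1.77 Å for C3-C9 and 1.59 Å for N1-C3 at the transition state. A word on definitions is needed for the bonding: by bond order is meant the Wiberg bond order in the IAO basis, by charge the IAO charge, at B3LYP-D3(BJ)/def2-SVP on the data set's geometries. The two bonds to the migrating carbon show a C3-C9 bond order of 0.70 at the transition state and an N1-C3 bond order of 0.76. The backbone of the ring shows an N1-C4 bond order of 1.41 and a C4-C9 bond order of 1.06. On how much of its change each bond has made: C3-C9 has made 71% of its change in bond order, and N1-C3 has made 29% of its change in bond order. On average the two forming and breaking bonds stand at 50% of their change in bond order. The charges give C3 with a charge of 0.15 e and N1 with a charge of -0.31 e.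

The remaining question is the height of the saddle point. For the energies, barriers are counted from the reactant as the data set optimised it on its own; unless something else is named they are given in electronic energy, in the gas phase, at B3LYP-D3/TZVP. The saddle point and the energies, at B3LYP-D3/TZVP, come from the RGD1 data set, which assigned the saddle point to this reaction with a trained classifier and reports no path followed from it at a DFT level; ours, on the data set's geometries, are the bond orders and charges, at B3LYP-D3(BJ)/def2-SVP. The calculation gives a 63.1 kcal/mol barrier in electronic energy at B3LYP-D3/TZVP in the gas phase (above the reactant as the data set optimised it on its own). Between the two sides it gives a -11.6 kcal/mol reaction energy in electronic energy at B3LYP-D3/TZVP in the gas phase (between the molecules of the two sides, each as the data set optimised it on its own). For the back reaction the calculation gives a 74.7 kcal/mol reverse barrier in electronic energy at B3LYP-D3/TZVP in the gas phase (above the product as the data set optimised it on its own).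

The verdicts are taken item by item. On the position of the transition state: the blind forecast that the transition state would be central holds: the transition state is central. On the forming bond: the blind forecast of 2.15 Å for C3-C9 at the transition state came out 0.38 Å too long. On the breaking bond: the forecast of 2.00 Å for N1-C3 came out 0.41 Å too long. On the barrier: the blind forecast of 38.0 kcal/mol for the barrier in electronic energy at B3LYP-D3/TZVP in the gas phase (above the reactant as the data set optimised it on its own) came out 25.1 kcal/mol too low.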